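`C[C:3](=[O:6])[N:9](C1OCCO1)[SiH3:7]>>C/[C:3]([O:6][SiH3:7])=[N:9]\C1OCCO1`

`C[C:3](=[O:6])[N:9](c1cccc(F)c1)[SiH3:7]>>C/[C:3]([O:6][SiH3:7])=[N:9]\c1cccc(F)c1`

Each of the two reactions drawn here, read from left to right, is a 1,3-shift of a silyl group from nitrogen to oxygen.

Same in both: an acetyl unit on nitrogen, with a methyl group and O6 on the carbonyl carbon C3, and N9 bonded to C3 and to the silyl atom Si7. Each reactant is a silylated acetamide whose nitrogen carries three groups: acetyl, silyl and one other. The bond changes are shared as well, so I write them once. Si7-O6 forms and Si7-N9 breaks. N9-C3 rises to a double bond, and C3-O6 drops to a single bond. The methyl group on C3 stays put. The one thing that differs is the third group on nitrogen. This group sits directly on N9, one of the reacting atoms, and stays there in the product. In the 1,3-dioxolan-2-yl member that group is a saturated five-membered ring of three carbons and two oxygens, attached through the carbon between the two oxygens. In the 3-fluorophenyl member it is a benzene ring, attached through one ring carbon, with fluorine meta to that carbon. Each product is a silyl imidate: C3 carries the methyl group, the silylated oxygen O6 and the double bond to N9.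

A gap is called only where it is larger than 1.0 kcal/mol; for either member a barrier is the height above the reactant at its lowest located minimum; no structure is optimised anew in the solvent model: the geometries are the gas-phase ones; all barriers here are electronic energies from one level, B3LYP-D3(BJ)/def2-SVP.

For the 1,3-dioxolan-2-yl member the barrier in the gas phase is 14.8 kcal/mol, for the 3-fluorophenyl member it is 12.2 kcal/mol; the 3-fluorophenyl member's is the lower by 2.6 kcal/mol.

In a conductor-like polarizable continuum model of acetonitrile one finds a barrier of 14.6 kcal/mol for the 1,3-dioxolan-2-yl member and of 12.3 kcal/mol for the 3-fluorophenyl member: the 3-fluorophenyl member has the lower barrier, by 2.3 kcal/mol.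

With the change of medium the 1,3-dioxolan-2-yl member's barrier moves by -0.2 kcal/mol and the 3-fluorophenyl member's by +0.1 kcal/mol; the 3-fluorophenyl member's barrier less the 1,3-dioxolan-2-yl member's makes a gap of -2.6 kcal/mol before the change and of -2.3 kcal/mol after, a move of 0.3 kcal/mol.

Across 244 counted pairs of 171 reactions in this class, a barrier's move has a median size of 0.8 kcal/mol, a gap's move one of 0.2 kcal/mol, and eight of ten gaps move by no more than 0.5 kcal/mol; 162 of the pairs have a gap that is called in the gas phase: in the conductor-like model of acetonitrile the order is kept in 152 of these, turned round in none and too close to call in 10; the count takes in this pair too.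

For a further pair of this class, the gap in the gas phase stands for the gap in the conductor-like model of acetonitrile, give or take 0.5 kcal/mol in eight cases of ten; against a gap's 0.2 kcal/mol, a barrier's own median move is 0.8 kcal/mol: twice as much or more; what is counted is what the change of medium does to a pair's gap, not the error of the continuum model.

For this pair the gap's move is 0.3 kcal/mol: within the 0.5 kcal/mol that covers eight cases of ten; the 3-fluorophenyl member has the lower barrier in the gas phase and in the conductor-like model of acetonitrile alike: the order holds.

How often such an estimate holds was counted on some computed cases of the class; for further cases it may hold less often.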